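`C[SiH:4](C)[C:7](c1ccncc1)=[O:8]>>C[SiH:4](C)[O:8][C:7]c1ccncc1`

`C[SiH:4](C)[C:7](C1OCCO1)=[O:8]>>C[SiH:4](C)[O:8][C:7]C1OCCO1`

The pair shown is made of two reactions of a single class: each time, from left to right as drawn, a 1,2-shift of silicon from carbon to oxygen in an acylsilane.

The single change between the two structures is the group on C7: the 4-pyridyl member carries a 4-pyridyl group there, and the 1,3-dioxolan-2-yl member carries a 1,3-dioxolan-2-yl group. The 4-pyridyl group is a six-membered ring with one nitrogen, attached through the ring carbon opposite that nitrogen. The 1,3-dioxolan-2-yl group is a saturated five-membered ring with two oxygens, attached through the carbon between them. On the left-hand side of each reaction stands an acylsilane: Si4, bearing two methyl groups and one hydrogen, is bonded to C7, and C7 is doubly bonded to O8 and carries the varied group. On the right-hand side, O8 links Si4 to C7, and C7 has two neighbours, O8 and the varied group. For both members, the right-hand side has a bond that the left-hand side lacks: Si4-O8 forms. Si4-C7 breaks. C7-O8 drops to a single bond. The varied group is bonded directly to C7 on both sides of both reactions, and it therefore sits on an atom whose bonds change.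

Lower means more negative or less positive, and a lower member is named only where the two differ by more than 1.0 kcal/mol; only the kind of energy changes; level and medium stay B3LYP-D3(BJ)/def2-SVP and the gas phase; the same structures, optimised at B3LYP-D3(BJ)/def2-SVP, are used for both kinds of energy, and the harmonic frequencies come from that level; a reaction energy is, for both members, the difference between the reactant and the product, each at its lowest located minimum, left-hand side subtracted from right-hand side; free energy is meant at 298.15 K, with each molecule as an ideal gas at 1 atm. The reaction energies in electronic energy are 31.2 kcal/mol (the 4-pyridyl member) and 33.7 kcal/mol (the 1,3-dioxolan-2-yl member): a difference of 2.5 kcal/mol, and the 4-pyridyl member lies lower. The 4-pyridyl member's reaction energy in free energy amounts to 30.2 kcal/mol, the 1,3-dioxolan-2-yl member's to 32.8 kcal/mol: a difference of 2.6 kcal/mol, and the 4-pyridyl member lies lower. The 1,3-dioxolan-2-yl member's reaction energy less the 4-pyridyl member's equals the energy of an exchange on paper, in which the 1,3-dioxolan-2-yl member's reaction runs forwards and the 4-pyridyl member's backwards. From electronic energy to free energy, -1.0 kcal/mol is the shift of the 4-pyridyl member's reaction energy and -0.9 kcal/mol that of the 1,3-dioxolan-2-yl member's; with its sign, the difference is +2.5 kcal/mol before and +2.6 kcal/mol after the change, 0.1 kcal/mol apart. Within the class (98 counted pairs from 80 reactions), one reaction energy shifts by 0.8 kcal/mol and a pair's difference by 0.4 kcal/mol (median sizes); in eight pairs out of ten the difference changes by 0.6 kcal/mol at most; ranking is possible in electronic energy for 47 pairs: in free energy the ranking comes out the same in 41, opposite in none, too close to call in 6; the pairs counted for the class include this pair. If a further pair from the class is to be judged, estimate the difference in free energy by the one in electronic energy; eight times out of ten the two lie within 0.6 kcal/mol; the ranking is kept in 41 of 47 ranked pairs; single reaction energies are shifted at least twice as much, 0.8 kcal/mol against 0.4 kcal/mol in the median; what is measured is the change of the kind of energy, not the error of the harmonic treatment. The rule, applied to this pair, misses by 0.1 kcal/mol, within the 0.6 kcal/mol allowed; the 4-pyridyl member stays the lower member, in electronic energy and in free energy.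

How often such an estimate holds was counted on some computed cases of the class; for further cases it may hold less often.

The electronic reaction energies are better taken from ωB97M-V/def2-TZVP, which on the same geometries gives +24.7 kcal/mol for the 4-pyridyl member and +26.7 kcal/mol for the 1,3-dioxolan-2-yl member.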